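What changes between the two sides of this step, atom by atom?

Take the groups at the reacting atoms straight from the drawing: `CN(C)C(=O)[C:7]#[N+:6][S-:5].CS[CH:4]=[CH2:3]>>CS[C@H:4]1[S:5][N:6]=[C:7](C(=O)N(C)C)[CH2:3]1`. The step drawn here, read from left to right, is a 1,3-dipolar cycloaddition of a nitrile sulfide to an alkene.

The left side holds two molecules. One, `CN(C)C(=O)[C:7]#[N+:6][S-:5]`, has a dimethylamide group on C7, attached through its carbonyl carbon. C7 is triple-bonded to N6, which bears a formal positive charge, and N6 is bonded to S5, a terminal sulfur with a formal negative charge. The other, `[CH2:3]=[CH:4]SC`, is an alkene: C4 carries a methylthio group and one hydrogen, and C3 is a methylene end. The right side holds one molecule, `CS[C@@H:4]1[CH2:3][C:7](C(=O)N(C)C)=[N:6][S:5]1`, a five-membered ring with no formal charges. Two bonds are new there, C7-C3 and S5-C4. No bond is gone outright. The triple bond C7-N6 is drawn as a double bond in the product, and C3-C4 drops to a single bond. C4, bonded to S5, C3, the sulfur of the methylthio group and one hydrogen, is a stereocentre, drawn with one configuration.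

All energies are electronic energies in the gas phase; one set of geometries, optimised at B3LYP-D3(BJ)/def2-SVP, serves both levels; a reaction energy is the difference between the separate, relaxed molecules of the two sides. This step's reaction energy reads -38.2 kcal/mol at B3LYP/def2-SVP and -48.9 kcal/mol at B3LYP-D3(BJ)/def2-SVP, a shift of -10.7 kcal/mol. Within the class, over 792 counted steps, the same change of level shifts the reaction energy by -10.1 kcal/mol in the median, by -11.9 kcal/mol to -8.1 kcal/mol in eight of ten; this step is among those counted and lies inside that span. Given a further step of the class, take 10.1 kcal/mol off its reaction energy at B3LYP/def2-SVP to estimate the one at B3LYP-D3(BJ)/def2-SVP, usually to within 2.0 kcal/mol, as far as that span reaches from the median; the margin is on the shift between the two levels alone, not on how accurate either level is. For this step the rule yields -38.2 kcal/mol less 10.1 kcal/mol, that is -48.3 kcal/mol, where B3LYP-D3(BJ)/def2-SVP gives -48.9 kcal/mol, a gap of 0.6 kcal/mol, inside the margin.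

How often such an estimate holds was counted on some computed cases of the class; for further cases it may hold less often.

With the geometries unchanged, a better level, ωB97M-V/def2-TZVP, gives this step a reaction energy of -56.6 kcal/mol.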